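The six-membered ring of `CC(C)(C)[c:5]1[n:7][n:4][cH:11][n:8][n:10]1` holds four nitrogens and two carbons: C5 bears a tert-butyl group and stands between N7 and N10, while C11 bears a hydrogen and stands between N4 and N8. The partner `[CH:6]#[CH:2]` is acetylene, and its carbons C6 and C2 each bear one hydrogen. The reaction as drawn is `CC(C)(C)[c:5]1[n:7][n:4][cH:11][n:8][n:10]1.[CH:6]#[CH:2]>>CC(C)(C)[C@:5]12[N:7]=[N:4][C@H:11]([N:8]=[N:10]1)[CH:2]=[CH:6]2`. As drawn, from left to right, this step is a Diels-Alder reaction of an azine with an alkyne. Two new bonds form, C5-C6 and C11-C2, and they join the acetylene carbons to the two ring carbons that stand opposite each other. C6-C2 goes from a triple to a double bond. In the former ring, C5-N7, C5-N10, N4-C11 and N8-C11 each drop to a single bond, and N7-N4 and N10-N8 each rise to a double bond. The product `CC(C)(C)[C@:5]12[CH:6]=[CH:2][C@H:11]([N:4]=[N:7]1)[N:8]=[N:10]2` is bicyclic, with three two-atom bridges between C5 and C11. C5 now bears the tert-butyl group, N7, N10 and C6; C11 bears its hydrogen, N4, N8 and C2. Electronic energies in the gas phase, barriers from the separated molecules; both levels on geometries from B3LYP-D3(BJ)/def2-SVP. From B3LYP-D3(BJ)/def2-SVP to ωB97M-V/def2-TZVP this step's barrier goes from 13.9 kcal/mol to 17.7 kcal/mol: by +3.8 kcal/mol. Computed alike, 182 steps of its class show a median move of +4.5 kcal/mol; eight of ten are found in the span from +3.6 kcal/mol to +5.9 kcal/mol: this step lies inside that span. For a next step computed alike, put the ωB97M-V/def2-TZVP barrier at the B3LYP-D3(BJ)/def2-SVP barrier plus the class's median, allowance 1.4 kcal/mol: the sum lay that near in eight of ten or more of the steps counted. Left as they are, this step's two barriers are 3.8 kcal/mol apart; with the median added the sum reads 18.4 kcal/mol and misses by 0.7 kcal/mol: within the allowance. This step belongs to the 182 steps counted.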